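What changes, atom by atom, when this ring gives up its sulfur dioxide?

Take the drawing, `O=[S:8]1(=O)[CH2:6][CH:1]=[CH:10][C:4](c2ccccc2)=[CH:3][CH2:2]1>>O=[S:8]=O.c1ccc(/[C:4](=[CH:10]/[CH:1]=[CH2:6])[CH:3]=[CH2:2])cc1`, and begin at S8, which carries two oxygen atoms and has C6 and C2 as its neighbours in the ring. The step drawn here, read from left to right, is a cheletropic loss of sulfur dioxide from a 2,7-dihydrothiepine 1,1-dioxide to a hexa-1,3,5-triene whose middle double bond is cis along the chain.

In `O=[S:8]1(=O)[CH2:6][CH:1]=[CH:10][C:4](c2ccccc2)=[CH:3][CH2:2]1` the ring has seven members: S8, C6, C1, C10, C4, C3 and C2. C6 and C2 are methylene carbons, and each stands between S8 and a carbon of a double bond: C6 is joined to C1, and C2 is joined to C3. The two double bonds of the ring are C1-C10 and C4-C3, linked through the single bond C10-C4. C4 bears the phenyl group and no hydrogen, while C1, C10 and C3 bear one hydrogen each. Counted along the ring, C4 lies two bonds from C2 and three bonds from C6, so the two methylene carbons differ as drawn.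

Now for the changes. Two bonds break, C6-S8 and C2-S8, and S8 leaves with its two oxygen atoms as `O=S=O`. Among the carbons, C6-C1 rises to a double bond, C10-C4 rises to a double bond and C3-C2 rises to a double bond. C1-C10 drops to a single bond, and C4-C3 drops to a single bond. What remains is `[CH2:6]=[CH:1]/[CH:10]=[C:4](\[CH:3]=[CH2:2])c1ccccc1`, an open chain of six carbons whose middle double bond, C10-C4, carries the phenyl group.

Barriers are heights above the reactant at its lowest located minimum; every barrier here is an electronic energy at B3LYP-D3(BJ)/def2-SVP; every structure stays as optimised in the gas phase; a solvent model changes the energy alone. From the gas phase to a conductor-like polarizable continuum model of toluene this step's barrier goes from 20.0 kcal/mol to 20.6 kcal/mol: the change of medium shifts the barrier by +0.6 kcal/mol. Among the steps counted for the class, 137 in all, this change of medium moves the barrier by +0.6 kcal/mol in the median; +0.1 kcal/mol to +0.8 kcal/mol covers eight of ten steps; this step belongs to those counted and lies within that span. For a further step that belongs to this class, the class's rule gives that step's barrier in the conductor-like model of toluene as the one in the gas phase plus 0.6 kcal/mol, plus or minus 0.5 kcal/mol, the span's greatest distance from the median; that margin is on the change of medium alone; at 0.5 kcal/mol the margin is over half of the median's 0.6 kcal/mol: the rule says which way the barrier shifts rather than how far. Put to this step, the rule gives 20.0 kcal/mol plus 0.6 kcal/mol, or 20.6 kcal/mol: to the tenth the barrier computed in the conductor-like model of toluene; without the 0.6 kcal/mol of the rule the gap is 0.6 kcal/mol. B3LYP-D3(BJ)/def2-SVP puts this step's gas-phase barrier too low: on the same geometries ωB97M-V/def2-TZVP gives 37.3 kcal/mol.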